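On seeing `CC(=O)[CH:6]1[C-:5]=[O+:7]1` beside `CC(=O)[CH:6]=[C:5]=[O:7]`, the forecaster thought of a ring opening in which a cyclic carbene centre at C5, supported by donation from O7, would give way to an open cumulated chain. As drawn, the reactant holds a ring of three atoms, C5, C6 and O7, with a formal negative charge on C5 and a formal positive charge on O7, and an acetyl group on C6. In the product the ring is gone and the formal charges with it. Between the two drawings C6-O7 breaks and C6-C5 rises to a double bond.

The forecaster reasoned that a product without ring and without carbene centre should lie very low in energy relative to the reactant. It reasoned that so large a driving force should go with a low barrier and with an early transition state. The forecaster argued that the opening would nevertheless cost something, because the electrons of the breaking bond would have to rehybridise into the new pi system while the angle at C5 opens. It thought that the oxygen donation into the carbene centre would also have to be partly reorganised. The acetyl group was expected to help, since the forecaster pictured electron density gathering on C6 that the neighbouring carbonyl group could delocalise. The forecaster assumed that C6-O7 would be long in the reactant already, so that an early saddle point should need only a small further stretch.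

The energies are electronic energies at B3LYP-D3/TZVP in the gas phase, each side as the set optimised it: the energies and the saddle point come from the RGD1 data set, which assigned the saddle point to this reaction with a trained classifier and reports no path followed from it at a DFT level. Ours are the bond orders (Wiberg, IAO basis) and the IAO charges, at B3LYP-D3(BJ)/def2-SVP on the set's geometries.

The geometry of the breaking bond comes up at once. The optimised saddle point has C6-O7 measuring 2.24 Å at the transition state. On this distance, the forecast of 1.85 Å for C6-O7 is 0.39 Å shorter than the calculated value. The bond orders of the three ring bonds describe the same structure: the analysis assigns a C6-O7 bond order of 0.22, a C6-C5 bond order of 0.52 and a C5-O7 bond order of 2.22. Expressed as a share, C6-O7 has made 98% of its change in bond order. The blind forecast that the transition state would be early does not hold: the saddle point is late.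

The energies remain. For the step as a whole the calculation finds a reaction energy that comes to -68.4 kcal/mol. The way back carries a reverse barrier of 86.0 kcal/mol above the product. In the forward direction the saddle point gives a barrier of 17.6 kcal/mol above the reactant. As to that height, the blind forecast of 10.0 kcal/mol for the barrier lies 7.6 kcal/mol under the calculated value.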